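Start with the drawing, here for the difluoromethyl member: `C[C:5]([CH:1]=[CH2:3])=[CH2:2].FC(F)[CH:8]=[O:9]>>C[C:5]1=[CH:1][CH2:3][C@H:8](C(F)F)[O:9][CH2:2]1`. The diene is `[CH2:3]=[CH:1][C:5](=[CH2:2])C`, with a methyl group on C5, next to the reacting end C2. The aldehyde `[O:9]=[CH:8]C(F)F` carries a difluoromethyl group directly on its carbonyl carbon C8. The other member keeps the same diene and takes `[O:9]=[CH:8]c1ccccc1Cl`, with a 2-chlorophenyl group on C8. Nothing else differs, and the group that varies stands on an atom that takes part in a new bond.

Two bonds form, C3-C8 and C2-O9. The drawn product shows the rest: C8-O9 drops to a single bond, C3-C1 and C5-C2 drop to single bonds, and C1-C5 rises to a double bond. At the transition state the reacting atoms form a ring of six atoms, exo in both members.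

The forecaster reasoned that the difluoromethyl group would pull density out of the carbonyl and make C8 more electrophilic toward C3. It reasoned that the 2-chlorophenyl group would lose its conjugation with the carbonyl during pyramidalization at C8. The forecaster expected only a modest inductive pull from that ring. The forecaster expected the difluoromethyl member to have the lower barrier, and it guessed a size for the gap.

Unless something else is named, an energy here is an electronic energy at ωB97M-V/def2-TZVP on geometries from B3LYP-D3(BJ)/def2-SVP in the gas phase and a barrier is counted from the separated molecules. The blind forecast that the difluoromethyl member would have the lower barrier holds: the barrier in electronic energy above the separated molecules at ωB97M-V/def2-TZVP//B3LYP-D3(BJ)/def2-SVP in the gas phase for the difluoromethyl member, 21.3 kcal/mol, is lower than that for the 2-chlorophenyl member, 26.5 kcal/mol. On the size of the gap, the blind forecast of 4.0 kcal/mol for the gap by which the difluoromethyl member would lie below the other, both barriers taken in electronic energy above the separated molecules at ωB97M-V/def2-TZVP//B3LYP-D3(BJ)/def2-SVP in the gas phase, came out 1.2 kcal/mol too small, which counts as a hit. With the group on C8 as the one change, the barrier in electronic energy above the separated molecules at ωB97M-V/def2-TZVP//B3LYP-D3(BJ)/def2-SVP in the gas phase of the difluoromethyl member lies 5.2 kcal/mol below that of the 2-chlorophenyl member.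

Now the two transition states. The charges are IAO charges and the bond orders are of Wiberg's kind, in the IAO basis, at B3LYP-D3(BJ)/def2-SVP. C3-C8 is the bond that touches the changed carbon directly, and the charges on the four atoms that form the new bonds belong with it. The two members are about the same in the share of its change in bond order that C3-C8 has made, the charge on C3, the charge on C2, the charge on C8 and the charge on O9, all at the transition state.

Then comes C2-O9, the bond at the oxygen end. The share of its change in bond order that C2-O9 has made at the transition state of the 2-chlorophenyl member, 42%, is larger than that at the transition state of the difluoromethyl member, 33%. Setting the two new bonds of one structure against each other, C3-C8 and C2-O9 are about equally far along at the transition state of the 2-chlorophenyl member.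

At the end of the step, the reaction energy in electronic energy between the separate, relaxed molecules of the two sides at ωB97M-V/def2-TZVP//B3LYP-D3(BJ)/def2-SVP in the gas phase for the difluoromethyl member, -34.4 kcal/mol, is lower than that for the 2-chlorophenyl member, -27.1 kcal/mol. One more pair of barriers remains: the barrier in electronic energy above the separated molecules at B3LYP-D3(BJ)/def2-SVP in the gas phase for the 2-chlorophenyl member, 20.5 kcal/mol, is higher than that for the difluoromethyl member, 14.2 kcal/mol.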